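`C/[N:6]=[N+:9](\C)[N-:7]C.c1cc([C:3]#[CH:5])co1`

How far along its path does the saddle point of this step lie, and does this step go with its class in that respect?

The ring of atoms in which the bonds change holds five reacting atoms at the saddle point, N6, N9, N7, C3 and C5, and they carry these labels in the reaction as drawn: `C/[N:6]=[N+:9](\C)[N-:7]C.c1cc([C:3]#[CH:5])co1>>C[N:6]1[N:9](C)[N:7](C)[C:3](c2ccoc2)=[CH:5]1`.

As drawn, from left to right, this step is a 1,3-dipolar cycloaddition of an azimine to an alkyne.

The answer starts from the two partners. The azimine `C/[N:6]=[N+:9](\C)[N-:7]C` is an open chain of three nitrogen atoms, with N9 in the middle. N6 is joined to N9 by a double bond, and N9 is joined to N7 by a single bond. N9 carries the formal positive charge and N7 the formal negative charge. Each of the three nitrogen atoms bears one methyl group, and the chain has no other substituent.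

The alkyne `[CH:5]#[C:3]c1ccoc1` has a triple bond between C3 and C5. C5 is the open end of the alkyne and bears one hydrogen. C3 bears a furan ring, a ring of five atoms with one oxygen. The ring is attached through one of its carbon atoms, and that carbon is bonded to no oxygen.

The labels then say which ends meet. N6, with its methyl group, is joined to C5, which bears the hydrogen: N6-C5 forms. N7, with its methyl group, is joined to C3, which bears the furan ring: N7-C3 forms. Two new bonds thus arise in the same step, and no bond breaks as drawn. N6-N9 drops to a single bond. C5-C3 drops to a double bond.

The product `C[N:6]1[CH:5]=[C:3](c2ccoc2)[N:7](C)[N:9]1C` is a neutral ring closed by the two new bonds. Its three nitrogen atoms stand in an unbroken row, each still with its methyl group, and the formal charges of the azimine are gone. The double bond of the ring lies between C3 and C5, so the furan ring now sits on a doubly bonded ring carbon, and the hydrogen sits on the other.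

Counted from the complex of the two partners, the energies are electronic, at B3LYP-D3(BJ)/def2-SVP in the gas phase; how far a bond has come is measured by the share made of its change in Wiberg bond order from end to end of the path. The barrier comes to 21.6 kcal/mol, the reaction energy to -40.0 kcal/mol. At the saddle point N6-C5 measures 2.05 Å (bond order 0.39) and N7-C3 measures 2.26 Å (bond order 0.30). There the two forming bonds have come 32% of their way on the mean; in its class, 158 steps computed alike, the median is 30% and eight of ten lie between 28% and 32%: this step lies at the upper edge of that span. Cut in two at their median reaction energy, -51.5 kcal/mol, these steps part so: the more downhill half has its saddle points at a median of 29%, the other half at 30%: in this class the two halves do not part clearly; this step is of the less downhill half. Three classes, computed alike and ordered by their median reaction energies, each with that median and, behind it, the median of how far the bonds have come at its saddle points: this step's class, 158 steps: -51.5 kcal/mol, 30%; a rearrangement of an isocyanide to a nitrile, 195 steps: -19.3 kcal/mol, 61%; a 1,5-shift of an acyl group between the two oxygens of an enol ester of a 1,3-dicarbonyl compound, 73 steps: +0.3 kcal/mol, 50%.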